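Start with the neighbours of the ring-to-ring bond in case A, `Oc1c(-c2[cH:12][c:7](-[c:6]3[c:8](ccc[c:4]3[F:10])[Cl:11])[c:1]([C:5]#[N:9])c(n2)[NH2:2])c(oc2ccccc21)=O`, a pyridine that also carries an amino group and, on the far side of its ring nitrogen, a hydroxycoumarin unit, with a halogenated phenyl ring as the part that turns. Of the four atoms beside the axis of case A, C4 bears a fluorine, C8 bears a chlorine, C1 bears a cyano group and C12 bears a hydrogen. The amino group sits on the ring carbon next to C1, on the same side as the cyano group; keep that pair in mind for later. Now look at case B, `[c:13]1(-[c:16]2[c:17](c(nc(SCC)[n:19]2)Cl)[C:18]#N)[cH:20]cc(c[c:15]1F)F`, a pyrimidine with an ethylthio group between its ring nitrogens and a chlorine on the carbon next to C17, joined to a phenyl ring with a further fluorine para to the axis. Around C16-C13 of case B, C15 bears a fluorine, C20 bears a hydrogen, C17 bears a cyano group and N19 is bare.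

At the moving part both drawings share a plan: a benzene ring hangs by a single bond from a nitrogen-containing aromatic ring, a cyano group sits beside the axis on the heterocycle, and a fluorine sits beside it on the benzene ring. They part on the remaining positions, where the chlorine of case A and the bare ring nitrogen of case B have no counterpart in the other drawing.

The step, each time, is the passage of two linked aromatic rings through one plane. For each ring pair, the question is which neighbours must slide past each other on the way through. The origin of both geometries and energies is the neural network potential OrbMol v2.

Take case A first. The twist about C7-C6 of case A is about 75° in the first minimum, 7° at the transition state and about 75° in the second minimum. Which neighbours pass each other there? At the transition state C1 of case A faces C8 and C12 faces C4. At the transition state the dihedral angle C1-C7-C6-C4 of case A comes to 175°. On the edge where C1 of case A faces C8, the closest contact at the transition state is C5···Cl11 at 2.71 Å. Where C12 of case A passes C4, H12···F10 closes to 1.88 Å in the transition structure. The bond itself and the angle at C6 give the rest of the geometry. C7-C6 of case A goes from 1.49 Å in the first minimum to 1.52 Å at the transition state and to 1.49 Å in the second minimum. In the first minimum the angle C7-C6-C4 of case A is 120°, at the transition state 121°, in the second minimum 120°. Now return to the amino and cyano pair from earlier. The contact H2···N9 of case A is 2.8 Å in the first minimum, 2.3 Å at the transition state and 2.8 Å in the second minimum. Next come the energies along that path. The zero is the first minimum, with gas-phase electronic energy. The turn passes over a saddle point 28.8 kcal/mol above the start for case A. Each barrier comes from one starting conformer only. End minus start of case A is 0.1 kcal/mol, too little to call one the lower.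

Case B takes the same kind of path. The twist about C16-C13 of case B is about 50° in the first minimum, 0° at the saddle and about 50° in the second minimum. And on this ring pair, who meets whom? At the transition state C17 of case B faces C20 and N19 faces C15. Where C17 of case B passes C20, C18···H20 closes to 2.17 Å at the transition state. The same count of energy gives a barrier of 5.2 kcal/mol for case B. The end of case B lies at 0.2 kcal/mol against the start, which counts as level.

Case A has the higher barrier, 23.6 kcal/mol above that of case B. Keep the whole of each drawing in view when you read that figure: the coumarin and amino group on the pyridine, the ethylthio group and chlorine on the pyrimidine, the para fluorine on the phenyl ring of case B. The molecules differ in more than the groups next to the axis. A note for the file on the paths themselves. A single transition state was found in each molecule, and more may exist. And a last note on where the energies come from. The potential imitates ωB97M-V in def2-TZVPD.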